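Which bonds change, and between which atoms, when this alkyne meets this borane? In `CC(C)(CC#N)[C:6]#[CH:9].C[BH:8]C>>CC(C)(CC#N)[C:6](=[CH2:9])[B:8](C)C`, the triple bond joins C6 and C9: C9 is the terminal carbon and bears one hydrogen, and C6 bears a quaternary carbon that carries two methyl groups and a cyanomethyl arm. As drawn, from left to right, this step is a hydroboration of an alkyne by a free monomeric borane, boron and hydrogen adding to one side over four centres. The alkyne is `[CH:9]#[C:6]C(C)(C)CC#N`. The borane is `C[BH:8]C`, dimethylborane, in which B8 bears two methyl groups and the hydrogen H8. Between these two molecules, C6-B8 forms at the internal alkyne carbon, the one next to the quaternary carbon. At the terminal carbon, C9-H8 forms, and B8-H8 breaks. C6-C9, a triple bond in the alkyne, is a double bond in the product `[CH2:9]=[C:6]([B:8](C)C)C(C)(C)CC#N`. In that product C6 bears the dimethylboryl group beside the quaternary carbon, and C9 is a methylene end with two hydrogens. One level throughout, B3LYP-D3(BJ)/def2-SVP, gas phase, geometries and harmonic frequencies included; in this class two molecules meet at the saddle point; each barrier is taken from the separated molecules. The energy that vibrations keep at absolute zero, the zero-point energy, differs between starting point and saddle point: that difference is added to the electronic barrier. For this step the calculation gives 2.5 kcal/mol in electronic energy and 4.7 kcal/mol with zero-point energy: its correction is +2.2 kcal/mol. Counted over 76 of the class's steps, the correction has a median of +1.8 kcal/mol; the middle four fifths reach from +0.1 kcal/mol to +2.2 kcal/mol; the step told here lies at the upper end of that range. The rule to carry over: electronic barrier plus 1.8 kcal/mol gives the barrier with zero-point energy, within 1.7 kcal/mol for at least four in five counted steps. This step's own sum, 4.3 kcal/mol, misses the computed 4.7 kcal/mol by 0.4 kcal/mol: inside the margin.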